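How far along its path does the saddle point of this step lie, and where does that stand among steps of its kind: `CNC(=O)[CH2:4][CH2:8][S@@:5](C)=[O:7]>>CNC(=O)[CH:4]=[CH2:8].C[S:5][OH:7]`?

Start with the bonds that have to be made and broken. H4-O7 forms, H4-C4 breaks and C8-S5 breaks, while C4-C8 rises to a double bond and S5-O7 drops to a single bond.

The step drawn here, read from left to right, is a sulfoxide syn elimination.

Now take the reactant atom by atom. The sulfoxide `CNC(=O)[CH2:4][CH2:8][S@@:5](C)=[O:7]` is an open chain with no ring anywhere. At one end stands a methyl group on the amide nitrogen, and the amide carbonyl carbon is bonded to C4. C4 is a methylene carbon: it carries H4 and a second hydrogen, and it is joined to the carbonyl carbon on one side and to C8 on the other. C8 is a methylene carbon too, with two hydrogens, and it links C4 to S5. S5 is the stereocentre of the molecule as drawn, and it carries three groups: C8, a methyl group and O7, which is drawn doubly bonded to it.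

Read across to the right-hand side, where two molecules stand. C4 and C8 stay bonded and make up the alkene end of `[CH2:8]=[CH:4]C(=O)NC`, an acrylamide with a methyl group on nitrogen. C8 is now a terminal methylene, C4 keeps its bond to the carbonyl carbon and its second hydrogen, and the amide group is untouched. S5 leaves with its methyl group and O7, and the former H4 is now bonded to O7. That gives the sulfenic acid `C[S:5][OH:7]`, in which S5 has two neighbours, the methyl carbon and O7.

Five named atoms take part: H4, C4, C8, S5 and O7. Of what they bear, C4 has the amide carbonyl group, S5 has the methyl group, and C8 has just its two hydrogens. The three bonds that form or break are H4-O7, H4-C4 and C8-S5, and those are the ones to watch along the path.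

Energies are electronic, at B3LYP-D3(BJ)/def2-SVP in the gas phase, counted from the minimum at the reactant end of the path; how far a bond has come means the share made of its change in Wiberg bond order between the path's two ends. 25.5 kcal/mol is the barrier, +7.8 kcal/mol the reaction energy. The saddle point has H4-O7 at 1.26 Å (bond order 0.43), H4-C4 at 1.36 Å (bond order 0.44) and C8-S5 at 2.38 Å (bond order 0.44). On the mean the three forming and breaking bonds have come 52% of their way at the saddle point; the 65 steps of its class computed alike show a median of 50%, eight of ten between 49% and 52%: this step lies at the upper edge of that span, within a point of its end. Halved at the median of their reaction energies, +1.2 kcal/mol, these steps show a median of 50% at the saddle points of the half with the lower reaction energies and of 51% in the other half: within a point of each other: in this class the two halves do not part; this step is of the half with the higher reaction energies. Three classes, computed alike and ordered by their median reaction energies, each with that median and, behind it, the median of how far the bonds have come at its saddle points: a gas-phase shift of a hydrogen from oxygen to silicon within the Lewis adduct of a silylene with a single water or alcohol molecule, the second half of the insertion into the O-H bond, 97 steps: -55.3 kcal/mol, 60%; a 1,4-shift of a hydrogen from the syn alkyl group of a carbonyl oxide to its end oxygen, 39 steps: -17.0 kcal/mol, 43%; this step's class, 65 steps: +1.2 kcal/mol, 50%. A next step of this step's class has 2 points to allow for around the class's median: eight of ten or more of its steps keep within that. Oxidised sulfur needs a larger basis than def2-SVP. With the geometries unchanged, a better level, ωB97M-V/def2-TZVP, gives this step a barrier of 36.7 kcal/mol and a reaction energy of +17.2 kcal/mol. At ωB97M-V/def2-TZVP the median reaction energy for this step's class would be about +10 kcal/mol in place of +1.2 kcal/mol.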